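Any reading of this cycloaddition begins with the frontier orbitals, and for that the two molecules need names: partner A is `C=C[C:9]#[N+:8][O-:6]`, which bears O6, N8 and C9, and partner B is `[CH2:3]=[C:7](F)C(=O)OC`, which bears C3 and C7. The computed levels place the HOMO of partner A at -6.8 eV at B3LYP-D3(BJ)/def2-SVP and the LUMO of partner B at -1.5 eV at B3LYP-D3(BJ)/def2-SVP. In the opposite pairing stand the HOMO of partner B at -7.6 eV at B3LYP-D3(BJ)/def2-SVP and the LUMO of partner A at -1.6 eV at B3LYP-D3(BJ)/def2-SVP. Which pairing lies closer in energy? In the calculation, the gap from the HOMO of partner B to the LUMO of partner A at B3LYP-D3(BJ)/def2-SVP, 6.1 eV, is larger than the gap from the HOMO of partner A to the LUMO of partner B at B3LYP-D3(BJ)/def2-SVP, 5.2 eV.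

The drawn structures fix what has to happen. C9-C7 forms and O6-C3 forms, closing a ring of five atoms in the product. C9-N8 drops to a double bond, and C7-C3 drops to a single bond. C7 carries both the fluorine and the methyl ester group, whereas C3 is an unsubstituted methylene end; C9 bears a vinyl group. How far apart are the bonding termini at the saddle point, and what has each new bond reached there?

The optimised structure has 2.22 Å for C9-C7 and 2.15 Å for O6-C3 at the transition state. For what comes next, charges are IAO charges and bond orders are Wiberg bond orders in the IAO basis, at B3LYP-D3(BJ)/def2-SVP. On that measure, the bond order of C9-C7 at the transition state, 0.29, and that of O6-C3, 0.30, are about the same. The progress of the pair is expressed in one figure: the two forming bonds have made 31% of their change in bond order on average at the transition state. As for its place along the path, the transition state is early, and the path runs in one stage.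

What does it cost to bring each molecule into this geometry? On conventions, what follows is electronic energy at ωB97M-V/def2-TZVP on geometries from B3LYP-D3(BJ)/def2-SVP in the gas phase wherever nothing else is named, with each barrier counted from the separated molecules. The decomposition shows that the electronic distortion energy of partner B at B3LYP-D3(BJ)/def2-SVP in the gas phase, 7.1 kcal/mol, is smaller than that of partner A, 20.5 kcal/mol. These terms are tied to the climb by a simple balance: the 20.5 kcal/mol of electronic energy to distort partner A, the 7.1 kcal/mol of electronic energy to distort partner B and the electronic interaction energy of -18.6 kcal/mol between them add up to the barrier of 9.0 kcal/mol in electronic energy above the separated molecules at B3LYP-D3(BJ)/def2-SVP in the gas phase.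

How high is the climb at the reference level, and where does the step end? The calculation yields a 13.9 kcal/mol barrier in electronic energy above the separated molecules at ωB97M-V/def2-TZVP//B3LYP-D3(BJ)/def2-SVP in the gas phase. The step ends with a reaction energy in electronic energy between the separate, relaxed molecules of the two sides at ωB97M-V/def2-TZVP//B3LYP-D3(BJ)/def2-SVP in the gas phase that comes to -46.7 kcal/mol.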